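A: On seeing `Clc1ccc([C@@H:6]([O:4][CH:1]=[CH2:9])[CH:8]=[CH2:3])cc1`, the forecaster thought of a rearrangement in which six atoms, C1, O4, C6, C8, C3 and C9, close up into a cycle. The product is `Clc1ccc(/[CH:6]=[CH:8]/[CH2:3][CH2:9][CH:1]=[O:4])cc1`. As drawn, O4-C6 breaks and C9-C3 forms, and an aldehyde group appears at C1.

B: What did it make of the chlorophenyl ring on C6?

A: The forecaster reasoned that positive character would build at C6 as the oxygen leaves, and that the ring could spread it out. It also expected the developing double bond next to the ring to come into conjugation with it. The forecaster concluded that bond breaking should run on while the new carbon-carbon bond between the two terminal methylene carbons would stay long.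

B: And the position of the transition state along the way?

A: The forecaster judged that neither change would be complete, so it guessed a central one.

B: The shape asked about is the boat. How did that enter the barrier?

A: The forecaster argued that a boat should suffer from eclipsing around the ring and from the closeness of the two pi systems across it. It expected the boat to lie above the corresponding chair, and it guessed the barrier by adding that penalty to a chair value it assumed for an aryl-substituted ether of this kind.

B: Then the geometry. Where does the saddle point, a boat-shaped ring of six reacting atoms, put the breaking bond?

A: The bond starts with O4-C6 at 1.42 Å at the reactant end of the path, and the optimised saddle point has O4-C6 at 2.02 Å at the transition state. The forecast of 2.05 Å for O4-C6 came out 0.03 Å too long, which counts as a hit.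

B: And the new carbon-carbon contact?

A: The same structure shows C9-C3 at 2.62 Å, on its way to C9-C3 at 1.53 Å at the product end of the path. On that distance, the blind forecast of 2.35 Å for C9-C3 at the transition state came out 0.27 Å too short.

B: Is it a true saddle point, and which bond moves in the mode?

A: It has a single imaginary frequency of 297i cm-1. Within that mode, O4-C6 makes up 53% of the stretching of the two forming and breaking bonds in the imaginary mode.

B: Lengths are one measure. How far have the bonds come in bond order?

A: A word on definitions: charges are IAO charges and bond orders are Wiberg bond orders in the IAO basis, at B3LYP-D3(BJ)/def2-SVP. The computed values are an O4-C6 bond order of 0.35 at the transition state and a C9-C3 bond order of 0.21. Counted as progress, O4-C6 has covered 63% of the way to its product bond order, whereas C9-C3 has covered 20% of the way to its product bond order.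

B: What of the four bonds that only shift their order?

A: The oxygen side carries a C1-O4 bond order of 1.40 and a C9-C1 bond order of 1.56. The allyl side carries a C6-C8 bond order of 1.31 and a C8-C3 bond order of 1.64.

B: Does the path show any pause between the two events?

A: In the calculation the path runs in one stage, and along the path O4-C6 changes before C9-C3.

B: And the average of the two?

A: Here the two forming and breaking bonds have made 42% of their change in bond order on average at the transition state. The blind forecast that the transition state would be central holds: this is a central transition state.

B: Now the energies. What is the convention?

A: For all of them, the level is ωB97M-V/def2-TZVP//B3LYP-D3(BJ)/def2-SVP in the gas phase and the energies are given in electronic energy, unless something else is named; a barrier is counted from the reactant at its lowest located minimum. The overall change is a reaction energy in electronic energy between the separate, relaxed molecules of the two sides at ωB97M-V/def2-TZVP//B3LYP-D3(BJ)/def2-SVP in the gas phase that comes to -19.7 kcal/mol.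

B: Does a continuum solvent touch the barrier?

A: For the polar medium, going from the gas phase to the SMD (solvation model based on density) continuum model of acetonitrile at B3LYP-D3(BJ)/def2-SVP, in electronic energy, lowers the barrier, counted from the reactant at its lowest located minimum, by 1.9 kcal/mol.

B: How high is the climb itself?

A: The functionals spread out: on the geometries optimised at B3LYP-D3(BJ)/def2-SVP, the saddle point's and those of the minima on both sides, the barrier in electronic energy above the reactant at its lowest located minimum in the gas phase comes to 26.9 kcal/mol at B3LYP-D3(BJ)/def2-SVP, 36.1 kcal/mol at M06-2X/def2-TZVP, 31.0 kcal/mol at PBE0-D3(BJ)/def2-SVP, 34.0 kcal/mol at ωB97X-D/def2-TZVP and 35.1 kcal/mol at ωB97M-V/def2-TZVP. As to the height, the blind forecast of 29.0 kcal/mol for the barrier in electronic energy above the reactant at its lowest located minimum at ωB97M-V/def2-TZVP//B3LYP-D3(BJ)/def2-SVP in the gas phase came out 6.1 kcal/mol too low.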